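You start from the drawing and from what sits at its reacting atoms: `[H]/N=C/[CH:7]([C-:4]=[NH2+:9])[CH:8]=C>>[H]/N=C/[CH:7]=[C:4](/[CH:8]=C)[NH2:9]`. The steps classed with this one are steps that start from one molecule, taken from a public data set and computed anew; they share one pattern of bonds with it: a carbon-carbon bond forms, a carbon-carbon bond breaks, a carbon-carbon single bond becomes a double bond and a carbon-nitrogen double bond becomes a single bond. For the class it counts which bonds change and which of them share an atom, nothing else in the molecule; no member has more than 10 non-hydrogen atoms. What is the reactant? C7 is a carbon with one hydrogen and three carbon neighbours: C4, the vinyl carbon C8, and the carbon of an imine group whose nitrogen bears a hydrogen. And what sits on C4? It bears no hydrogen, only C7 and a double bond to N9, and the drawing puts a formal minus charge on C4 and a formal plus charge on N9, which carries two hydrogens. C8 bears one hydrogen and a double bond to a terminal methylene. Which bonds have to change? C7-C8 breaks and C4-C8 forms, so the vinyl group passes from C7 to its neighbour C4. In the same step C4-N9 drops to a single bond and C4-C7 rises to a double bond. At the saddle point C4, C7 and C8 make up a ring of three atoms, and N9 lies outside it. And the product? In it C4 bears the vinyl group, an amino group at N9 and the double bond to C7, and the formal charges are gone. On geometries from B3LYP-D3(BJ)/def2-SVP throughout: electronic energies in the gas phase, with barriers from the minimum at the reactant end of the path. This step's barrier is 28.7 kcal/mol at M06-2X/def2-TZVP and 32.4 kcal/mol at ωB97M-V/def2-TZVP: it moves by +3.7 kcal/mol. The 137 steps of its class computed alike show +2.1 kcal/mol in the median for that change, eight of ten between +1.2 kcal/mol and +2.8 kcal/mol: this step lies over the upper end of that span. For a next step of this class computed alike, add the class's median to its barrier at M06-2X/def2-TZVP and allow 0.9 kcal/mol either way for the barrier at ωB97M-V/def2-TZVP: of the steps counted, eight of ten or more bear that out. This step's own barriers, 28.7 kcal/mol at M06-2X/def2-TZVP and 32.4 kcal/mol at ωB97M-V/def2-TZVP, differ by 3.7 kcal/mol; the sum with the median, 30.8 kcal/mol, is 1.6 kcal/mol off, outside the allowance. The 137 steps counted include this step.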